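Look at the five-membered ring and what hangs on it. One ring carbon carries an ethyl group and one hydrogen, and each of the other four ring carbons carries a single hydrogen and no further group. Write the reaction out: `CC[C@@H:2]1[CH:1]=[CH:5][CH:8]=[CH:6]1>>CC[C:2]1=[CH:1][CH:5]=[CH:8][CH2:6]1`.

Which atom is C2? It is the ring carbon with the ethyl group, and it also holds H2, so on the left it has four single bonds and belongs to neither double bond. Its two ring neighbours are C1 and C6, and each of them is one end of a double bond: C1 is double-bonded to C5, and C6 to C8. The single bond C5-C8 joins the two double bonds. What about the ethyl group? It stays on C2 on both sides, and nothing inside it changes.

Now read the right-hand side. Where is H2? It stands on C6, which carries two hydrogens there, while C2 keeps the ethyl group and has no hydrogen left. So H2-C2 breaks and H2-C6 forms, and the hydrogen passes between two neighbouring ring atoms.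

What happens to the double bonds? C2-C1 rises to a double bond, and C1-C5 drops to a single bond. C5-C8 rises to a double bond, and C8-C6 drops to a single bond. Count them: the ring has two double bonds on the left and two on the right, each moved one place round the ring. C2 has become one end of a double bond, and C6 now has four single bonds. The ring itself keeps its five atoms.

How high is the barrier to this step? No structure was relaxed in a solvent: each number there rests on single points at the gas-phase geometries and is set against the gas phase; energies are electronic, at B3LYP-D3(BJ)/def2-SVP, the barrier counted from the minimum at the reactant end of the path; 0.5 kcal/mol or less counts as about the same. The calculation gives this step a barrier of 24.4 kcal/mol in the gas phase. In acetonitrile the conductor-like model lowers the barrier by 1.0 kcal/mol and SMD lowers it by 1.6 kcal/mol. In toluene the conductor-like model lowers the barrier by 0.5 kcal/mol and SMD lowers it by 0.9 kcal/mol: the first counts as about the same as in the gas phase. Acetonitrile and toluene leave the barrier about where the other does, 0.5 kcal/mol apart, both in the conductor-like model. By charge is meant the IAO charge. The named atoms are the ring carbons C2, C1, C5, C8 and C6 and the travelling hydrogen H2, and at them H2-C2 breaks, H2-C6 forms, C2-C1 and C5-C8 rise to double bonds, and C1-C5 and C8-C6 drop to single bonds. At the transition state the named atoms bear 0.24 e more charge, signs aside, than at the reactant end of the path. Take 100 steps computed alike whose named atoms bear over 0.10 e more charge, signs aside, at the transition state: acetonitrile in the conductor-like model lowers the barrier in 64 of them, leaves it about the same in 20 and raises it in 16; this step is among the 64 with the lower barrier; in SMD acetonitrile lowers this step's barrier.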